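The 4-cyanophenyl member: `N#Cc1ccc(/[N:5]=[CH:6]/[C:7]2=[C:4]([CH3:8])CCC2)cc1>>N#Cc1ccc([NH:5]/[CH:6]=[C:7]2/CCC[C:4]2=[CH2:8])cc1`. The cyclobutyl member: `C1CC(/[N:5]=[CH:6]/[C:7]2=[C:4]([CH3:8])CCC2)C1>>C1CC([NH:5]/[CH:6]=[C:7]2/CCC[C:4]2=[CH2:8])C1`.

Each of the two reactions drawn here, read from left to right, is a [1,5] sigmatropic shift of hydrogen from a methyl group, cis to the imine carbon and facing the lone pair of nitrogen, to the nitrogen of a 1-azadiene, giving a dienamine.

Common to both reactions is a five-membered carbon ring with two neighbouring ring carbons joined by a double bond. In both reactants those ring carbons are C7 and C4. C7 carries C6, and C6 is double-bonded to N5, an imine unit on the ring. C4 carries the methyl carbon C8, and H8 is one of the three hydrogens on C8. The reacting atoms therefore form a chain, N5, C6, C7, C4, C8, with H8 passing from one end to the other.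

For both members, H8-N5 forms and H8-C8 breaks. Along the chain, C8-C4 rises to a double bond, C4-C7 drops to a single bond, C7-C6 rises to a double bond and C6-N5 drops to a single bond.

The one group that differs sits directly on N5, an atom that gains a bond in this shift. The 4-cyanophenyl group is a benzene ring with a cyano group on the carbon opposite its point of attachment. The cyclobutyl group is a saturated four-membered carbon ring attached through one ring carbon.

In each product, C4 bears C8 as a methylene end, C7 is double-bonded to C6 outside the ring, and N5 is an amine nitrogen bonded to C6, the former H8 and the varied group.

A gap is called only where it is larger than 1.0 kcal/mol; one set of geometries, from the gas phase, serves both media; the numbers compared are electronic energies at B3LYP-D3(BJ)/def2-SVP; the two barriers have the same kind of zero: the reactant at its lowest located minimum. The barriers in the gas phase are 28.5 kcal/mol for the 4-cyanophenyl member and 29.4 kcal/mol for the cyclobutyl member, a gap of 0.9 kcal/mol: too close to call. The 4-cyanophenyl member comes to a barrier of 29.4 kcal/mol in a conductor-like polarizable continuum model of acetonitrile, the cyclobutyl member to one of 30.6 kcal/mol; between the two lies a gap of 1.2 kcal/mol, the 4-cyanophenyl member being the lower. Going from the gas phase to the conductor-like model of acetonitrile, the barrier of the 4-cyanophenyl member moves by +0.9 kcal/mol, that of the cyclobutyl member by +1.2 kcal/mol: the gap (the cyclobutyl member's barrier less the 4-cyanophenyl member's) goes from +0.9 kcal/mol to +1.2 kcal/mol and so moves by 0.3 kcal/mol. Across 163 counted pairs of 135 reactions in this class, a barrier's move has a median size of 0.5 kcal/mol, a gap's move one of 0.4 kcal/mol, and eight of ten gaps move by no more than 1.0 kcal/mol; of the 91 pairs with a called gap in the gas phase the order is the same in the conductor-like model of acetonitrile for 85, the other way round for none and too close to call for 6; this pair is among those counted. Where a further pair of the class comes in, the gap in the conductor-like model of acetonitrile is estimated as the gap in the gas phase, plus or minus 1.0 kcal/mol in eight cases of ten; against a gap's 0.4 kcal/mol, a barrier's own median move is 0.5 kcal/mol: more, but not twice as much; what is counted is what the change of medium does to a pair's gap, not the error of the continuum model. Here the gap moves by 0.3 kcal/mol, which is within the allowance of 1.0 kcal/mol; too close to call in the gas phase, the pair's order is called in the conductor-like model of acetonitrile: the 4-cyanophenyl member has the lower barrier.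

How often such an estimate holds was counted on some computed cases of the class; for further cases it may hold less often.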